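`O=c1o[cH:7][c:1](C(F)(F)F)[cH:9][cH:4]1.C[C:3]#[C:8]Br`

Note to self: C4-C8 and C7-C3 are the bonds to make in `O=c1o[cH:7][c:1](C(F)(F)F)[cH:9][cH:4]1.C[C:3]#[C:8]Br>>C[C:3]1=[C:8](Br)[C@@H:4]2C(=O)O[C@H:7]1[C:1](C(F)(F)F)=[CH:9]2`. The step drawn here, read from left to right, is a Diels-Alder reaction of a 2-pyrone with an alkyne.

No bond is drawn as breaking outright; the other changes are changes of bond order. The left-hand ring is the pyrone, with five carbons and one oxygen. Starting at the ring oxygen, go round through C7, C1, C9 and C4 to the carbonyl carbon, which closes back on that oxygen. Written with localised bonds, this ring has double bonds at C1-C7 and C4-C9, with C9-C1 single between them. C7 bears a hydrogen and sits on the ring oxygen, C1 bears the trifluoromethyl group, C9 bears a hydrogen, and C4 bears a hydrogen and sits on the carbonyl carbon. The partner is a short alkyne: C3 carries the methyl group, C8 carries the bromine, and C8-C3 is the triple bond.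

The right-hand side is a single molecule, a bridged bicyclic lactone with C4 and C7 as bridgeheads. Between them run the ester link through the carbonyl carbon and the oxygen, the link through C8 and C3, and the link through C9 and C1. C8-C3 drops to a double bond. C4-C9 and C1-C7 each drop to a single bond, and C9-C1 rises to a double bond. The bromine-bearing C8 is bonded to C4, on the carbonyl side, while the methyl-bearing C3 is bonded to C7, on the ring-oxygen side. C4 and C7 are each drawn with a defined configuration.

Both levels are run on one set of geometries, from B3LYP-D3(BJ)/def2-SVP; the comparison is of electronic energies in the gas phase; by reaction energy is meant the difference between the separate, relaxed molecules of the two sides. For this step the calculation gives a reaction energy of -33.3 kcal/mol at B3LYP/def2-SVP and of -43.2 kcal/mol at B3LYP-D3(BJ)/def2-SVP; that is a shift of -9.9 kcal/mol. Among the 389 steps counted for this class, the median shift is -9.0 kcal/mol and eight of ten fall between -10.6 kcal/mol and -7.8 kcal/mol; this step is among those counted and lies inside that span. Given a further step of the class, its reaction energy at B3LYP/def2-SVP less 9.0 kcal/mol stands for the one at B3LYP-D3(BJ)/def2-SVP; 1.6 kcal/mol is the margin, that span's farthest reach from its median; that margin is on the change of level alone. Applied to this step, the rule turns -33.3 kcal/mol into -42.3 kcal/mol (less 9.0 kcal/mol); the calculation at B3LYP-D3(BJ)/def2-SVP has -43.2 kcal/mol, 0.9 kcal/mol away, inside the margin.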